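What am I looking at in this step, and which atoms end up joined to which?

Start with the groups at the reacting atoms, read straight off the drawing: `N#CC[N:6]=[N+:4]=[N-:9].O=C[CH:1]=[CH2:3]>>N#CC[N:6]1[N:4]=[N:9][C@@H:1](C=O)[CH2:3]1`. The step drawn here, read from left to right, is a 1,3-dipolar cycloaddition of an azide to an alkene.

On the left stands the azide `N#CC[N:6]=[N+:4]=[N-:9]`, a chain of three nitrogens: N6, N4 and N9. N4 carries a formal positive charge and N9 a formal negative one. N6, the uncharged end of the chain, bears a methylene group, and that methylene group bears a cyano group. Beside the azide stands the alkene `O=C[CH:1]=[CH2:3]`, which is propenal. Its double bond joins C3, a methylene end, to C1, a carbon with one hydrogen and an aldehyde group.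

On the right stands a single molecule, `N#CC[N:6]1[N:4]=[N:9][C@@H:1](C=O)[CH2:3]1`, with a ring of five atoms: N6, N4, N9, C1 and C3. Two bonds are new: N6-C3 forms, and N9-C1 forms. Nothing is cut outright on the way across. N6-N4 drops to a single bond, and C3-C1 drops to a single bond. The ring holds a double bond between N4 and N9, and the formal charges of the azide are gone. C1 is now a stereocentre, drawn with one defined configuration.

Reaction energies are differences between the separate, relaxed molecules of the two sides; only the level of the energy changes: the geometries are those of B3LYP-D3(BJ)/def2-SVP; electronic energies in the gas phase are used throughout. This step's reaction energy reads -27.7 kcal/mol at B3LYP-D3(BJ)/def2-SVP and -30.2 kcal/mol at ωB97M-V/def2-TZVP: a shift of -2.5 kcal/mol. In this class, with 636 steps counted, the median shift is -2.8 kcal/mol and eight of ten fall between -3.9 kcal/mol and -1.6 kcal/mol; this step is among those counted and lies inside that span. For a further step of this class, its reaction energy at B3LYP-D3(BJ)/def2-SVP less 2.8 kcal/mol stands for the one at ωB97M-V/def2-TZVP, give or take 1.2 kcal/mol, that span's farthest reach from its median; that margin is on the change of level alone. For this step the rule yields -27.7 kcal/mol less 2.8 kcal/mol, that is -30.5 kcal/mol; the calculation at ωB97M-V/def2-TZVP has -30.2 kcal/mol; the difference, 0.3 kcal/mol, is inside the margin.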